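`Br/[CH:9]=[CH:8]/[CH:1]=[CH2:6].CN(C)C(=O)[CH:3]=[CH2:7]`

Note to self on the bromodiene cycloaddition. The ring of six reacting atoms at the saddle point runs C6, C1, C8, C9, C3, C7; the shape there is exo, with the diene s-cis. The diene is `Br/[CH:9]=[CH:8]/[CH:1]=[CH2:6]`, with bromine on C9. The alkene partner is `CN(C)C(=O)[CH:3]=[CH2:7]`, with the dimethylamide group on C3. Reading the drawn structures: C6-C7 forms and C9-C3 forms, which closes the carbocycle of `CN(C)C(=O)[C@@H:3]1[C@@H:9](Br)[CH:8]=[CH:1][CH2:6][CH2:7]1`. C6-C1 drops to a single bond, C8-C9 drops to a single bond, C7-C3 drops to a single bond, and C1-C8 rises to a double bond. In the product the bromine-bearing carbon and the amide-bearing carbon are neighbours.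

Saddle point and minima on both sides were optimised once only, at B3LYP-D3(BJ)/def2-SVP; every other level below is a single point on those structures. Questions to keep open while reading on: how high is the barrier at the level of the geometries? What does each other level give for it, and which way does each shift go?

Convention for these notes: energies are given in electronic energy at B3LYP-D3(BJ)/def2-SVP in the gas phase, unless something else is named, and a barrier is counted from the separated molecules. For the level of the geometries the calculation gives a 6.9 kcal/mol barrier in electronic energy above the separated molecules at B3LYP-D3(BJ)/def2-SVP in the gas phase. The product side comes with a -49.5 kcal/mol reaction energy in electronic energy between the separate, relaxed molecules of the two sides at B3LYP-D3(BJ)/def2-SVP in the gas phase.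

Now the other levels, starting with those that keep the basis set of the geometries. The single point that opens this pair yields a 5.2 kcal/mol barrier in electronic energy above the separated molecules at PBE0-D3(BJ)/def2-SVP//B3LYP-D3(BJ)/def2-SVP in the gas phase. As for the shift, in electronic energy in the gas phase, the change from B3LYP-D3(BJ)/def2-SVP to PBE0-D3(BJ)/def2-SVP//B3LYP-D3(BJ)/def2-SVP lowers the barrier, counted from the separated molecules, by 1.7 kcal/mol. Next, with the same basis set, I find an 11.5 kcal/mol barrier in electronic energy above the separated molecules at ωB97X-D/def2-SVP//B3LYP-D3(BJ)/def2-SVP in the gas phase. Here in electronic energy in the gas phase, the change from B3LYP-D3(BJ)/def2-SVP to ωB97X-D/def2-SVP//B3LYP-D3(BJ)/def2-SVP raises the barrier, counted from the separated molecules, by 4.6 kcal/mol.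

Then the two remaining levels, which share another basis set. One of them comes out with an 8.3 kcal/mol barrier in electronic energy above the separated molecules at PBE0-D3(BJ)/def2-TZVP//B3LYP-D3(BJ)/def2-SVP in the gas phase. Against the level of the geometries, in electronic energy in the gas phase, the change from B3LYP-D3(BJ)/def2-SVP to PBE0-D3(BJ)/def2-TZVP//B3LYP-D3(BJ)/def2-SVP raises the barrier, counted from the separated molecules, by 1.4 kcal/mol. Its product side has a -53.0 kcal/mol reaction energy in electronic energy between the separate, relaxed molecules of the two sides at PBE0-D3(BJ)/def2-TZVP//B3LYP-D3(BJ)/def2-SVP in the gas phase. The remaining level has a 13.2 kcal/mol barrier in electronic energy above the separated molecules at M06-2X/def2-TZVP//B3LYP-D3(BJ)/def2-SVP in the gas phase. Its reaction energy is a -47.9 kcal/mol reaction energy in electronic energy between the separate, relaxed molecules of the two sides at M06-2X/def2-TZVP//B3LYP-D3(BJ)/def2-SVP in the gas phase. For the shift, in electronic energy in the gas phase, the change from B3LYP-D3(BJ)/def2-SVP to M06-2X/def2-TZVP//B3LYP-D3(BJ)/def2-SVP raises the barrier, counted from the separated molecules, by 6.3 kcal/mol.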